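Bonds to make and break in `C[C:9]([O:1][CH2:6][C:3](c1ccc(F)cc1)=[CH2:7])=[S:8]>>C[C:9](=[O:1])[S:8][CH2:7][C:3](c1ccc(F)cc1)=[CH2:6]`: S8-C7 forms, O1-C6 breaks.

As drawn, from left to right, this step is a [3,3] rearrangement of an O-allylic thiono compound to the S-allylic thiolo compound, drawn as one step.

Left side, for later: `[CH2:7]=[C:3]([CH2:6][O:1][C:9](C)=[S:8])c1ccc(F)cc1`, the thiono compound. C9 bears a methyl group and is double-bonded to S8 and single-bonded to O1. From O1 the chain runs to the methylene carbon C6 and on to C3, which bears a para-fluorophenyl ring and is joined by a double bond to the terminal methylene carbon C7. C3 holds no hydrogen: its three partners are C6, C7 and a ring carbon of the aryl group. C9 holds none either. C6 and C7 each carry two hydrogens and no substituent.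

Right side: `[CH2:6]=[C:3]([CH2:7][S:8][C:9](C)=[O:1])c1ccc(F)cc1`, the thiolo compound. C9-O1 rises to a double bond and S8-C9 drops to a single bond, which makes C9 a carbonyl carbon with sulfur as its single-bonded partner. C3-C7 drops to a single bond and C6-C3 rises to a double bond. On this side C6 is the terminal methylene carbon, and C7 is the methylene carbon between S8 and C3.

By reaction energy is meant the difference between the reactant and the product, each at its lowest located minimum; only the level of the energy changes: the geometries are those of B3LYP-D3(BJ)/def2-SVP; the comparison is of electronic energies in the gas phase. This step's reaction energy is -12.4 kcal/mol at M06-2X/def2-TZVP and -13.7 kcal/mol at ωB97M-V/def2-TZVP, a shift of -1.3 kcal/mol. In this class, with 344 steps counted, the same change of level shifts the reaction energy by -1.4 kcal/mol in the median, by -1.8 kcal/mol to -1.1 kcal/mol in eight of ten; this step is among those counted and lies inside that span. For a further step of this class, take 1.4 kcal/mol off the value at M06-2X/def2-TZVP, and the result estimates its reaction energy at ωB97M-V/def2-TZVP, with a margin of 0.4 kcal/mol, as far as that span reaches from the median; that margin is on the change of level alone. This step by the rule: -12.4 kcal/mol less 1.4 kcal/mol comes to -13.8 kcal/mol; at ωB97M-V/def2-TZVP the calculation gives -13.7 kcal/mol; 0.1 kcal/mol apart, inside the margin.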